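The two reactions share one peracid, `N#Cc1cccc([C:7](=[O:4])[O:6][OH:2])c1`, and differ in the alkene: `[CH2:8]=[C:5](C)F` in the fluoro member, `[CH2:8]=[C:5](C)C` in the methyl member. Each alkene has an unsubstituted methylene end, C8, and a substituted end, C5, which bears one methyl group in both. The varied group, fluorine or a second methyl group, sits directly on C5, an atom that gains a bond to O2. The fluoro reaction is drawn as `C[C:5](F)=[CH2:8].N#Cc1cccc([C:7](=[O:4])[O:6][OH:2])c1>>C[C@:5]1(F)[CH2:8][O:2]1.N#Cc1cccc([C:7]([OH:4])=[O:6])c1`. In both members C8-O2, C5-O2 and H2-O4 form, while O2-H2 and O2-O6 break; the peroxide oxygen O2 passes to the alkene and H2 passes to O4.

The forecaster reasoned that the oxygen transfer would be electrophilic in character, with the pi electrons of the alkene drawn toward the oxygen-oxygen bond. It reasoned that the barrier should fall as the alkene became richer in electrons. The forecaster expected a second methyl group on C5 to enrich the double bond. Fluorine on C5 was expected to withdraw electrons from it by induction, and the forecaster judged that this withdrawal would outweigh any donation from its lone pairs. The forecaster concluded that the methyl member would have the lower barrier, and that the gap would be clear and more than marginal.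

The setting, unless another is named: electronic energy, ωB97M-V/def2-TZVP//B3LYP-D3(BJ)/def2-SVP, the gas phase, with a barrier measured from the separated molecules. The blind forecast that the methyl member would have the lower barrier holds: the barrier in electronic energy above the separated molecules at ωB97M-V/def2-TZVP//B3LYP-D3(BJ)/def2-SVP in the gas phase for the fluoro member, 21.5 kcal/mol, is higher than that for the methyl member, 18.4 kcal/mol. Concerning the size of the difference, the blind forecast of 4.0 kcal/mol for the gap by which the methyl member would lie below the other, both barriers taken in electronic energy above the separated molecules at ωB97M-V/def2-TZVP//B3LYP-D3(BJ)/def2-SVP in the gas phase, came out 0.9 kcal/mol too large, which counts as a hit. In the calculation, the barrier in electronic energy above the separated molecules at ωB97M-V/def2-TZVP//B3LYP-D3(BJ)/def2-SVP in the gas phase of the fluoro member lies 3.1 kcal/mol above that of the methyl member.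

Bond orders are Wiberg bond orders in the IAO basis and charges are IAO charges, at B3LYP-D3(BJ)/def2-SVP. The varied group sits on C5. The bonds to ask about next are those that O2 forms to C5 and C8, and then the passage of H2 to O4. The fluoro member comes to its saddle point with 2.05 Å for C8-O2 and 2.16 Å for C5-O2 and 1.63 Å for H2-O4 and 1.01 Å for O2-H2 and 1.83 Å for O2-O6 at the transition state of the fluoro member. The methyl member has 2.08 Å for C8-O2 and 2.17 Å for C5-O2 and 1.67 Å for H2-O4 and 1.00 Å for O2-H2 and 1.81 Å for O2-O6 at the transition state of the methyl member. The two members are about the same in the C5-O2 distance, the O2-H2 distance, the O2-O6 distance, the charge on O2, the charge on H2, the charge on O6 and the charge on O4, all at the transition state. For the proton in transit, H2-O4 at the transition state of the methyl member, 1.67 Å, is longer than that bond at the transition state of the fluoro member, 1.63 Å.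

The bonds of each member can also be set against one another. At the transition state of the methyl member, C8-O2 is further along than H2-O4, and at the transition state of the methyl member, O2-H2 is less advanced than O2-O6. At the transition state of the fluoro member, C8-O2 is further along than H2-O4, and O2-O6 is further along than O2-H2 at the transition state of the fluoro member. Along the path, the transition state is early in both members. At the end of the step, the reaction energy in electronic energy between the separate, relaxed molecules of the two sides at ωB97M-V/def2-TZVP//B3LYP-D3(BJ)/def2-SVP in the gas phase for the methyl member, -52.6 kcal/mol, is higher than that for the fluoro member, -54.7 kcal/mol.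

The two alkene carbons remain. On C5 itself, the charge on C5 at the transition state of the fluoro member, 0.41 e, is more positive than that at the transition state of the methyl member, 0.14 e. At the methylene end, the charge on C8 at the transition state of the methyl member, -0.22 e, is more positive than that at the transition state of the fluoro member, -0.26 e. Does the charge on C8 go with the barrier in this pair?

In this pair the lower barrier in electronic energy above the separated molecules at ωB97M-V/def2-TZVP//B3LYP-D3(BJ)/def2-SVP in the gas phase goes with the less negative charge on C8 at the transition state.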